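A: The forecaster saw the structures and the bonds that change, and it saw no number of the calculation. The step as drawn is `CO[C@H]1O[C@H](CO)C[N@H+:1]([C@@:5](Oc2ccccc2)(OC(C)(C)C)[O-:7])C[C@H]1O.[nH:6]1[c:9](cccc1)=[O:10]>>CC(O[C@@:5]([N:1]1C[C@@H](CO)O[C@H](OC)[C@H](O)C1)(Oc1ccccc1)[OH:7])(C)C.[n:6]1[c:9]([OH:10])cccc1`

B: What can be read off that drawing?

A: In the substrate, N1 carries H1 and a positive charge. Its neighbour C5 carries O7 with a negative charge, a phenoxy group and a tert-butoxy group. In the pyridone, N6 carries H6 and C9 carries O10. O7-H6 and H1-O10 form, while N1-H1 and N6-H6 break.

B: Give that step its name.

A: The change drawn is a proton relay via 2-pyridone which converts a zwitterionic tetrahedral adduct into the neutral one.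

B: The drawing holds no energies and no lengths. What did the forecaster make of it?

A: The forecaster reasoned that the ammonium proton on N1 should be unusually acidic because C5 carries three electronegative oxygens. It expected O7 to be strongly basic. The forecaster assumed that the cyclic arrangement of the partners would need little reorganisation. It expected the barrier to be mostly the cost of compressing that ring and of moving light atoms. It also expected zero-point and thermal corrections to shrink the barrier further.

B: And what of the two protons in motion?

A: The forecaster argued that the pull from the alkoxide should drive H6, and that the motion of H6 should be well advanced. It expected N1-H1 to be stretched only slightly from its normal length. The forecaster reasoned that the ammonium proton should move only once the pyridone ring becomes electron-rich.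

B: Now the calculation. How large is the barrier?

A: For the energies, the zero is the minimum at the start of the path, in gas-phase free energy (low modes after Grimme, 298 K, 1 atm); at the start of the path the molecules form a single complex. Behind the structures and energies stands a neural network potential, OrbMol v2. For this relay the calculation shows a barrier of 2.2 kcal/mol. The blind guess of 3.0 kcal/mol for the barrier lay 0.8 kcal/mol too high. The start is one located arrangement of the partners, in one conformer, which need not be the lowest.

B: How do the two sides of the step compare?

A: This step has a reaction energy of -0.5 kcal/mol, between the path's two minima, with the products together as one complex.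

B: Turn to the structures. What do the bond numbers mean here?

A: GFN2-xTB supplied the bond orders, of Wiberg's kind.

B: Take H6. What does the reactant have?

A: The reactant has N6-H6 at 1.05 Å at the reactant end. At the saddle point the computed structure has an N6-H6 separation of 1.37 Å in the transition state, and beside it O7-H6 measuring 1.14 Å at the transition state. The guess of 1.30 Å for O7-H6 lay 0.16 Å too long.

B: What stands on the product side for that proton?

A: In the product we find O7-H6 measuring 0.99 Å at the path's end.

B: And the bond orders around H6 at the saddle?

A: The transition state has O7-H6 with a bond order of 0.52 at the saddle point and N6-H6 with a bond order of 0.34.

B: Two heavy-atom bonds belong to the picture as well. What are their numbers?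

A: That structure has C5-O7 with a bond order of 1.12 and O10-C9 with a bond order of 1.37.

B: That leaves H1. What do the bond orders say for it?

A: At the saddle point the computation gives H1-O10 with a bond order of 0.24 and N1-H1 with a bond order of 0.64.

B: And its lengths, on each side and at the saddle point?

A: The product has an H1-O10 distance of 1.00 Å at the path's product end, and the reactant has N1-H1 measuring 1.05 Å in the path's first minimum. The saddle point has H1-O10 measuring 1.42 Å at the saddle point, and beside it N1-H1 measuring 1.12 Å in the transition state. The forecast of 1.15 Å for N1-H1 was 0.03 Å too long. The potential stands in for ωB97M-V with def2-TZVPD. A correction fitted to DFT on like steps lowered the energy of the saddle point by three tenths of a kcal/mol.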